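Starting from the two structures drawn, which bonds change when the azide and the alkyne react, how high is the barrier, and where along the path does the transition state lie?

The reaction as drawn is `COC(=O)[N:3]=[N+:5]=[N-:1].CC(C)C[C:7]#[CH:2]>>COC(=O)[n:3]1[n:5][n:1][cH:2][c:7]1CC(C)C`. As drawn, from left to right, this step is a 1,3-dipolar cycloaddition of an azide to an alkyne.

In the azide, N3 carries the methoxycarbonyl group and is bonded to N5, the middle atom of the chain of three nitrogens, which bears the formal positive charge. N1 stands at the open end of that chain, bears the formal negative charge and has no other substituent. In the alkyne, C7 is the inner carbon: it carries the isobutyl side chain through a methylene group. C2 is the terminal carbon and carries the one alkyne hydrogen. C7 and C2 are joined by the triple bond as drawn.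

Comparing the two sides of the drawing, two bonds form, N3-C7 and N1-C2. The nitrogen that bears the methoxycarbonyl group is thus joined to the carbon that bears the side chain, and the bare end of the azide to the carbon that bears the hydrogen. The product as drawn holds a five-membered ring, with the methoxycarbonyl group and the isobutyl side chain on neighbouring ring atoms.

The level is B3LYP-D3(BJ)/def2-SVP in the gas phase, the energies are given in electronic energy and a barrier is counted from the complex of the two partners, unless something else is named. By bond order is meant the Wiberg bond order in the IAO basis.

Where on the path does the transition state lie? The transition state lies at 29% of the stretch of the path in which the bonds change.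

What do N3-C7 and N1-C2 look like at that point? At 29% of the stretch of the path in which the bonds change, the electronic energy at B3LYP-D3(BJ)/def2-SVP in the gas phase is 19.7 kcal/mol above the complex of the two partners, with N3-C7 at 2.29 Å (bond order 0.22), N1-C2 at 2.11 Å (0.34).

How high is the barrier? The climb comes out as a barrier that comes to 19.7 kcal/mol above the complex of the two partners, in electronic energy at B3LYP-D3(BJ)/def2-SVP in the gas phase. Beside it stands a barrier that comes to 24.6 kcal/mol above the complex of the two partners, in electronic energy at ωB97M-V/def2-TZVP//B3LYP-D3(BJ)/def2-SVP in the gas phase.

How far have the two forming bonds come at the transition state? The two forming bonds have made 22% of their change in bond order at the transition state, on average: by that measure (under 40% early, over 60% late) it is early; where it lies on the way, in per cent of the stretch, is another measure.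

Along the path the bonds change in one stage.

Now the same two pairs of atoms, N3 with C7 and N1 with C2, once more. At 75% of the stretch of the path in which the bonds change, the electronic energy at B3LYP-D3(BJ)/def2-SVP in the gas phase is 15.7 kcal/mol below the complex of the two partners, with N3-C7 at 1.84 Å (bond order 0.79), N1-C2 at 1.50 Å (1.07).

At 75% of that stretch the path is not yet at its end: the energy there lies 44.9 kcal/mol above the minimum at the product end of the path. The calculation gives a reaction energy of -60.6 kcal/mol between the minima at the two ends of the path, in electronic energy at B3LYP-D3(BJ)/def2-SVP in the gas phase.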